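As somebody who makes molecules, I start from the drawing: `C[C:9](C)=[O+:2][O-:5].N#CCC[NH2:8]>>C[C:9](C)([O:2][OH:5])[NH:8]CCC#N`. Partner A is `C[C:9](C)=[O+:2][O-:5]`, which bears O2, O5 and C9, and partner B is `N#CCC[NH2:8]`, which bears H8 and N8. C9 carries two methyl groups and stands double-bonded to O2, which wears a formal plus charge, and O5 at the end of that chain wears a formal minus charge. N8 is an amine nitrogen with two hydrogens on it, and two methylene groups link it to the cyano group.

As drawn, from left to right, this step is an addition of an N-H bond across a carbonyl oxide.

Reading from left to right, C9-N8 is a new bond, O5-H8 is a new bond, and N8-H8 breaks. C9-O2 drops to a single bond. In the product C9 carries its two methyl groups, O2 and N8, and the oxygen chain ends in H8. Two molecules have become one.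

That leaves plain questions. Does the hydrogen travel from N8 to O5 in the same move in which N8 attaches to C9? How far apart are these atoms at the saddle point? Which partner hands over electrons? How high is the climb, and where does the step end?

The optimised saddle point has a single imaginary frequency of 235i cm-1 and lengths of 2.08 Å for C9-N8 and 1.73 Å for O5-H8 and 1.06 Å for N8-H8 at the transition state. The two ends of the path have N8-H8 measuring 1.03 Å at the reactant end of the path, O5-H8 measuring 0.98 Å at the product end of the path and C9-N8 measuring 1.46 Å.

Next come the bond orders. The charges are IAO charges and the bond orders are of Wiberg's kind, in the IAO basis, at B3LYP-D3(BJ)/def2-SVP. C9-N8 has made 35% of its change in bond order at the transition state. O5-H8 has made 12% of its change in bond order, and N8-H8 has made 12% of its change in bond order. What about the hydrogen, then? Along the path O5-H8 and N8-H8 change together. Does the path break into separate moves? Along the path the bonds change in one stage. Where does the saddle point stand between the two ends? On average the three forming and breaking bonds stand at 20% of their change in bond order at the transition state, and the saddle point is early.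

What moves in the motion across the saddle? C9-N8 makes up 59% of the stretching of the three forming and breaking bonds in the imaginary mode, and O5-H8 makes up 39% of the stretching of the three forming and breaking bonds in the imaginary mode.

Now the electrons, and which partner gives them up. Partner B has given up 0.19 e of charge at the transition state, and partner A has taken up 0.19 e of charge at the transition state. Atom by atom, the amine nitrogen has N8 with a charge of -0.59 e at the reactant end of the path and N8 with a charge of -0.45 e at the transition state. On the orbital side, the gap from the HOMO of partner A to the LUMO of partner B at B3LYP-D3(BJ)/def2-SVP, 6.5 eV, is larger than the gap from the HOMO of partner B to the LUMO of partner A at B3LYP-D3(BJ)/def2-SVP, 5.2 eV.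

How high is the climb? The level is ωB97X-D/def2-TZVP//B3LYP-D3(BJ)/def2-SVP in the gas phase, the energies are given in electronic energy with zero-point energy and a barrier is counted from the separated molecules, unless something else is named. The calculation gives a 0.9 kcal/mol barrier at ωB97X-D/def2-TZVP//B3LYP-D3(BJ)/def2-SVP in the gas phase, in electronic energy with zero-point energy, above the separated molecules. For the same saddle point, the other count is an 8.2 kcal/mol barrier at ωB97X-D/def2-TZVP//B3LYP-D3(BJ)/def2-SVP in the gas phase, in electronic energy with zero-point energy, above the complex of the two partners.

Where does the step end? It closes with a -36.4 kcal/mol reaction energy at ωB97X-D/def2-TZVP//B3LYP-D3(BJ)/def2-SVP in the gas phase, in electronic energy with zero-point energy, between the separate, relaxed molecules of the two sides.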